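Look first at what you have in front of you: `O=[S@@:1](C1OCCO1)[O:8][CH2:2][C:3](Cl)=[CH2:4]>>O=[S:1](C1OCCO1)([CH2:4][C:3](Cl)=[CH2:2])=[O:8]`. On the left, sulfur S1 carries three groups. One is a doubly bonded oxygen. One is a carbon of a ring, and that ring holds five atoms, two of them oxygen, with the carbon on sulfur sitting between these two oxygens. The third is O8, which links sulfur to the methylene carbon C2. Next to C2 stands C3, which bears a chlorine, and C3 is doubly bonded to the terminal methylene C4.

Now compare the right-hand side. What has to change? C4-S1 forms and C2-O8 breaks. C3-C2 rises to a double bond, and C4-C3 drops to a single bond. O8 stays on sulfur and O8-S1 gains double-bond character, so sulfur ends up with two doubly bonded oxygens. As drawn, from left to right, this step is a [2,3] rearrangement of an allyl sulfinate to an allyl sulfone. At the transition state the reacting atoms form a ring of five atoms.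

How high is that saddle point? And does your answer stay put when you change the kind of energy or the level of theory? You need a convention before any number: what follows is electronic energy at ωB97M-V/def2-TZVP on geometries from B3LYP-D3(BJ)/def2-SVP in the gas phase, with each barrier counted from the reactant at its lowest located minimum, wherever nothing else is named. On this footing, the calculation finds a barrier of 37.7 kcal/mol at ωB97M-V/def2-TZVP//B3LYP-D3(BJ)/def2-SVP in the gas phase, in electronic energy, above the reactant at its lowest located minimum.

Let us walk through the kinds of energy, one at a time. Zero-point energy is the vibrational energy that a molecule retains even in its lowest vibrational state. With that term included, you have a barrier of 36.1 kcal/mol at ωB97M-V/def2-TZVP//B3LYP-D3(BJ)/def2-SVP in the gas phase, in electronic energy with zero-point energy, above the reactant at its lowest located minimum. Take enthalpy next, and the saddle point comes out with a barrier of 36.0 kcal/mol at ωB97M-V/def2-TZVP//B3LYP-D3(BJ)/def2-SVP in the gas phase, in enthalpy, above the reactant at its lowest located minimum. What about free energy? Here you get a barrier of 36.0 kcal/mol at ωB97M-V/def2-TZVP//B3LYP-D3(BJ)/def2-SVP in the gas phase, in free energy (harmonic, 1 atm), above the reactant at its lowest located minimum. And the low modes? Their treatment after Grimme yields a barrier of 36.1 kcal/mol at ωB97M-V/def2-TZVP//B3LYP-D3(BJ)/def2-SVP in the gas phase, in free energy (low modes after Grimme, 1 atm), above the reactant at its lowest located minimum. Now switch the standard state, and the harmonic treatment yields a barrier of 36.0 kcal/mol at ωB97M-V/def2-TZVP//B3LYP-D3(BJ)/def2-SVP in the gas phase, in free energy (harmonic, 1 M), above the reactant at its lowest located minimum. The low modes after Grimme on that standard state give you a barrier of 36.1 kcal/mol at ωB97M-V/def2-TZVP//B3LYP-D3(BJ)/def2-SVP in the gas phase, in free energy (low modes after Grimme, 1 M), above the reactant at its lowest located minimum. And at the level of the geometries themselves? At B3LYP-D3(BJ)/def2-SVP in the gas phase, free energy (harmonic, 1 atm) in place of electronic energy lowers the barrier, counted from the reactant at its lowest located minimum, by 1.7 kcal/mol.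

Now keep the structures fixed and change only the level. One set of structures, the saddle point and the minima on both sides as optimised at B3LYP-D3(BJ)/def2-SVP, gives a barrier in electronic energy above the reactant at its lowest located minimum in the gas phase of 36.2 kcal/mol at B3LYP-D3(BJ)/def2-SVP, 39.0 kcal/mol at M06-2X/def2-TZVP, 30.5 kcal/mol at PBE0-D3(BJ)/def2-TZVP and 37.7 kcal/mol at ωB97M-V/def2-TZVP. Set each against the geometry's own level. For the first comparison, going from B3LYP-D3(BJ)/def2-SVP to M06-2X/def2-TZVP//B3LYP-D3(BJ)/def2-SVP, in electronic energy in the gas phase, raises the barrier, counted from the reactant at its lowest located minimum, by 2.8 kcal/mol. For the second, going from B3LYP-D3(BJ)/def2-SVP to PBE0-D3(BJ)/def2-TZVP//B3LYP-D3(BJ)/def2-SVP, in electronic energy in the gas phase, lowers the barrier, counted from the reactant at its lowest located minimum, by 5.7 kcal/mol.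

Where does the step lead? The sulfone lies at a -10.9 kcal/mol reaction energy at ωB97M-V/def2-TZVP//B3LYP-D3(BJ)/def2-SVP in the gas phase, in electronic energy, between the minima at the two ends of the path. The path also shows a 1.7 kcal/mol reaction energy at B3LYP-D3(BJ)/def2-SVP in the gas phase, in electronic energy, between the minima at the two ends of the path.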